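Let us put the structures up and begin where the forecaster began. The forecaster pictured a single loop in which a hydrogen walks from the methyl carbon to the terminal methylene carbon while the amide carbon-nitrogen link gives way. The reactant is `O=C(O)[C:1]([C:4](=[O:8])[N:9](O)[CH3:3])=[CH2:5]`, and the products are `O[N:9]=[CH2:3]` and `O=C(O)[C:1](=[C:4]=[O:8])[CH3:5]`.

We can read the bookkeeping off the drawing. H3 sits on C3, the methyl carbon on N9. N9 also carries a hydroxyl group and is joined to the carbonyl carbon C4. C4 is joined to C1, and C1 bears the carboxylic acid group and the methylene end C5. C5-H3 forms. C3-H3 breaks. N9-C4 breaks. The reacting atoms C3, H3, C5, C1, C4 and N9 make a ring of six atoms at the transition state.

Now the forecaster's argument. The forecaster reasoned that a strong bond from carbon to hydrogen and an amide bond with partial double-bond character would have to be loosened at once. It reasoned that this double-bond character should make the cleavage of the amide link costly, and that the hydroxyl group on nitrogen would help only slightly. From this the forecaster expected a thermally demanding step and set its barrier accordingly. The forecaster thought that the products would lie above the reactant in energy, since a ketene and an oxime replace an amide. It inferred that the transition state should therefore be late. On that footing it expected the migrating hydrogen to have gone past the midpoint of its journey, and it expected the amide link to be clearly stretched toward separation yet still unbroken.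

We turn to the optimised saddle point, and we take the hydrogen in flight as our starting question. In the reactant we have a C3-H3 distance of 1.10 Å at the reactant end of the path. At the saddle point the calculation finds a C3-H3 distance of 1.45 Å at the transition state. The forecast of 1.38 Å for C3-H3 is 0.07 Å shorter than the calculated value and counts as a hit. On the receiving side we see a C5-H3 distance of 1.30 Å.

Next comes the amide link. It begins with an N9-C4 distance of 1.35 Å at the reactant end of the path, and the saddle point has an N9-C4 distance of 1.60 Å at the transition state. For this distance, the forecast of 1.95 Å for N9-C4 is 0.35 Å longer than the calculated value.

How is the motion across the top shared out? The saddle point has a single imaginary frequency of 1113i cm-1. Within that mode, C3-H3 makes up 58% of the stretching of the three forming and breaking bonds in the imaginary mode, and C5-H3 makes up 41% of the stretching of the three forming and breaking bonds in the imaginary mode. For the heavy-atom bond, N9-C4 makes up 1% of the stretching of the three forming and breaking bonds in the imaginary mode.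

Lengths are one measure, and bond orders are another. A word on definitions: by bond order is meant the Wiberg bond order in the IAO basis, by charge the IAO charge, at B3LYP-D3(BJ)/def2-SVP. On that scale C3-H3 has made 60% of its change in bond order at the transition state, and C5-H3 has made 58% of its change in bond order. For the link between nitrogen and the carbonyl carbon, N9-C4 has made 42% of its change in bond order. Across the set, the three forming and breaking bonds have made 53% of their change in bond order on average. Where along the path does the saddle point sit, then? The blind forecast that the transition state would be late does not hold: the saddle point is central.

What remains on the board is the height of the climb. Our convention for energies: unless something else is named, an energy here is an electronic energy at ωB97M-V/def2-TZVP on geometries from B3LYP-D3(BJ)/def2-SVP in the gas phase, and a barrier is counted from the minimum at the reactant end of the path. The two ends of the path are separated by a reaction energy of 15.6 kcal/mol in electronic energy between the minima at the two ends of the path at ωB97M-V/def2-TZVP//B3LYP-D3(BJ)/def2-SVP in the gas phase. For the climb itself we get a barrier of 54.5 kcal/mol in electronic energy above the minimum at the reactant end of the path at B3LYP-D3(BJ)/def2-SVP in the gas phase. A second functional yields a barrier of 59.5 kcal/mol in electronic energy above the minimum at the reactant end of the path at M06-2X/def2-TZVP//B3LYP-D3(BJ)/def2-SVP in the gas phase. The third treatment returns a barrier of 60.1 kcal/mol in electronic energy above the minimum at the reactant end of the path at ωB97M-V/def2-TZVP//B3LYP-D3(BJ)/def2-SVP in the gas phase. Against that figure, the blind forecast of 42.0 kcal/mol for the barrier in electronic energy above the minimum at the reactant end of the path at ωB97M-V/def2-TZVP//B3LYP-D3(BJ)/def2-SVP in the gas phase lies 18.1 kcal/mol under the calculated value.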